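Here is the step for today, so look at the drawing with me: `CC(=O)OC[C:8](=[CH2:7])[CH2:2][S@@+:3](C)[CH2-:4]>>CC(=O)OC[C:8]([CH2:7][CH2:4][S:3]C)=[CH2:2]`. The step drawn here, read from left to right, is a [2,3]-sigmatropic rearrangement of an allylic sulfonium or ammonium ylide. Which bonds have to be made and broken? C7-C4 forms and C2-S3 breaks. What are you starting from? The reactant `[CH2:7]=[C:8](COC(C)=O)[CH2:2][S@+:3]([CH2-:4])C` is a sulfonium ylide: S3 bears the positive charge and carries a methyl group, the allylic carbon C2 and the methylene carbon C4, and C4 bears the negative charge. Next, look at C8, which stands between C2 and the terminal methylene C7. What else sits on C8? An acetoxymethyl group, whose methylene carbon carries the oxygen of an acetate ester. The double bond changes place in this step: C7-C8 drops to a single bond and C8-C2 rises to a double bond. How many atoms take part? At the saddle point the reacting atoms C2, S3, C4, C7 and C8 form a ring of five atoms. And what is new in the product `[CH2:2]=[C:8]([CH2:7][CH2:4][S:3]C)COC(C)=O`? The formal charges are gone: S3 is a neutral sulfide sulfur, C4 is a methylene joined to both S3 and C7, and C2 is now a terminal alkene methylene. On geometries from B3LYP-D3(BJ)/def2-SVP throughout: electronic energies in the gas phase, with barriers from the reactant at its lowest located minimum. At M06-2X/def2-TZVP this step's barrier is 6.6 kcal/mol, at ωB97M-V/def2-TZVP 7.4 kcal/mol: a move by +0.8 kcal/mol. In its class the 67 steps computed alike have a median move of +0.9 kcal/mol; the middle eight tenths reach from +0.5 kcal/mol to +1.5 kcal/mol: this step lies inside that span. On a next step computed alike the M06-2X/def2-TZVP barrier and the class's median together estimate the barrier that ωB97M-V/def2-TZVP would give, allowance 0.6 kcal/mol: in eight of ten cases or more a counted step stayed within the allowance. Before anything is added, this step's two barriers stand 0.8 kcal/mol apart; once the median is added the distance is 0.1 kcal/mol (the sum: 7.5 kcal/mol): within the allowance. This step belongs to the 67 steps counted.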